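Which bonds have to be made and broken in `c1ccc(-[c:4]2nc[cH:7][n:8][n:5]2)cc1.CS[C:6]#[CH:3]>>CS[c:6]1[cH:7]cn[c:4](-c2ccccc2)[cH:3]1.[N:8]#[N:5]`? Two bonds must form, C4-C3 and C7-C6, and two must break, C4-N5 and N8-C7. In the triazine ring as drawn, C4 carries the phenyl group, and N5 and N8 are the neighbouring ring nitrogens that leave as dinitrogen. The alkyne carries the methylthio group on C6, and its terminal carbon C3 bears a hydrogen. In the six-membered ring of the pyridine, C3 lies between the carbon with the phenyl group and the carbon with the methylthio group.

What kind of step is this, and where does the path lead from its saddle point?

The step drawn here, read from left to right, is a Diels-Alder reaction of a triazine or pyridazine with an alkyne in which dinitrogen leaves in the same kinetic step. From the saddle point the path followed at this level leads down to the aromatic ring and N2 and passes the bicyclic adduct's geometry without stopping at a minimum.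

The saddle point and the minima on both sides were optimised at B3LYP-D3(BJ)/def2-SVP. How high does that saddle point stand, and what is the energy of the whole step? Energies are given in electronic energy at B3LYP-D3(BJ)/def2-SVP in the gas phase, unless something else is named, and a barrier is counted from the separated molecules. For this saddle point the calculation gives a barrier in electronic energy above the separated molecules at B3LYP-D3(BJ)/def2-SVP in the gas phase that comes to 19.2 kcal/mol. The whole step carries a -98.5 kcal/mol reaction energy in electronic energy between the separate, relaxed molecules of the two sides at B3LYP-D3(BJ)/def2-SVP in the gas phase.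

Each further level is a single point on those same structures: the geometry stays, and the energy is evaluated anew. What does each of them make of this saddle point?

Take B3LYP/def2-SVP to begin with, which keeps the basis set of the geometry's own level. This saddle point carries a barrier in electronic energy above the separated molecules at B3LYP/def2-SVP//B3LYP-D3(BJ)/def2-SVP in the gas phase that comes to 28.9 kcal/mol. The two sides stand at a -94.5 kcal/mol reaction energy in electronic energy between the separate, relaxed molecules of the two sides at B3LYP/def2-SVP//B3LYP-D3(BJ)/def2-SVP in the gas phase. Set against B3LYP-D3(BJ)/def2-SVP, B3LYP/def2-SVP//B3LYP-D3(BJ)/def2-SVP raises the barrier, counted from the separated molecules, by 9.7 kcal/mol, both in electronic energy in the gas phase.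

What of B3LYP/6-31G(d), with its other basis set? The same structure yields a barrier in electronic energy above the separated molecules at B3LYP/6-31G(d)//B3LYP-D3(BJ)/def2-SVP in the gas phase that comes to 27.7 kcal/mol. For the whole step there is a -94.9 kcal/mol reaction energy in electronic energy between the separate, relaxed molecules of the two sides at B3LYP/6-31G(d)//B3LYP-D3(BJ)/def2-SVP in the gas phase. Set against B3LYP-D3(BJ)/def2-SVP, B3LYP/6-31G(d)//B3LYP-D3(BJ)/def2-SVP raises the barrier, counted from the separated molecules, by 8.5 kcal/mol, both in electronic energy in the gas phase.

Two levels remain. What does PBE0-D3(BJ)/def2-SVP give, with the basis set again that of the geometry's own level? The saddle point shows a barrier in electronic energy above the separated molecules at PBE0-D3(BJ)/def2-SVP//B3LYP-D3(BJ)/def2-SVP in the gas phase that comes to 15.7 kcal/mol. The step as drawn comes with a -100.1 kcal/mol reaction energy in electronic energy between the separate, relaxed molecules of the two sides at PBE0-D3(BJ)/def2-SVP//B3LYP-D3(BJ)/def2-SVP in the gas phase. Set against B3LYP-D3(BJ)/def2-SVP, PBE0-D3(BJ)/def2-SVP//B3LYP-D3(BJ)/def2-SVP lowers the barrier, counted from the separated molecules, by 3.5 kcal/mol, both in electronic energy in the gas phase.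

And PBE0-D3(BJ)/def2-TZVP, which differs from that level in its basis set? Here the saddle point has a barrier in electronic energy above the separated molecules at PBE0-D3(BJ)/def2-TZVP//B3LYP-D3(BJ)/def2-SVP in the gas phase that comes to 17.8 kcal/mol. The two sides of the step stand at a -99.1 kcal/mol reaction energy in electronic energy between the separate, relaxed molecules of the two sides at PBE0-D3(BJ)/def2-TZVP//B3LYP-D3(BJ)/def2-SVP in the gas phase. Set against B3LYP-D3(BJ)/def2-SVP, PBE0-D3(BJ)/def2-TZVP//B3LYP-D3(BJ)/def2-SVP lowers the barrier, counted from the separated molecules, by 1.4 kcal/mol, both in electronic energy in the gas phase.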